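The 4-(methoxycarbonyl)phenyl member: `COC(=O)c1ccc([C:4]#[N+:5][N-:8][C:2](OC)=[O:3])cc1>>COC(=O)c1ccc(-[c:4]2[o:3][c:2](OC)[n:8][n:5]2)cc1`. The 4-(trifluoromethyl)phenyl member: `CO[C:2](=[O:3])[N-:8][N+:5]#[C:4]c1ccc(C(F)(F)F)cc1>>CO[c:2]1[o:3][c:4](-c2ccc(C(F)(F)F)cc2)[n:5][n:8]1`.

One class holds both reactions shown: taken from left to right as drawn, either one is a ring closure of an N-acyl nitrile imine to a 1,3,4-oxadiazole.

Both reactions share one reacting chain of atoms, C4, N5, N8, C2 and O3, with a methoxy group on C2. On the left-hand side of each reaction stands an open-chain molecule: C4 is triply bonded to N5, which carries a positive formal charge; N5 is singly bonded to N8, which carries a negative formal charge; N8 is singly bonded to C2; and C2 is doubly bonded to O3. The right-hand side of each reaction holds a ring of five atoms, two carbons, two nitrogens and one oxygen, with no formal charges. The bond that the right-hand side has and the left-hand side has not is C4-O3, which closes the ring, and no bond between two atoms is gone. C2-O3 drops to a single bond, N8-C2 gains double-bond character, and C4-N5, triple on the left, is a ring bond on the right. The one group changed is the aryl group on C4: the 4-(methoxycarbonyl)phenyl member carries a 4-(methoxycarbonyl)phenyl group there, the 4-(trifluoromethyl)phenyl member a 4-(trifluoromethyl)phenyl group. On both sides this group sits directly on C4, an atom whose bonds change. Its differing part, the methoxycarbonyl or the trifluoromethyl group, stands further off, at the ring position opposite the bond to C4.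

Structures are not part of the comparison: reactants and products are those of B3LYP-D3(BJ)/def2-SVP, and so are the harmonic frequencies; lower means further towards the negative; at 1.0 kcal/mol or less apart, two reaction energies are too close to call; for both members the reaction energy is taken between the reactant and the product, each at its lowest located minimum, right-hand side less left-hand side; the reaction energies compared come from the single level B3LYP-D3(BJ)/def2-SVP, for the gas phase; in the free energies the temperature is 298.15 K and each molecule is an ideal gas at 1 atm.

The 4-(methoxycarbonyl)phenyl member has a reaction energy of -22.2 kcal/mol in electronic energy, the 4-(trifluoromethyl)phenyl member one of -24.8 kcal/mol; the two differ by 2.6 kcal/mol, with the 4-(trifluoromethyl)phenyl member the lower.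

In free energy the reaction energy of the 4-(methoxycarbonyl)phenyl member is -18.6 kcal/mol and that of the 4-(trifluoromethyl)phenyl member -21.0 kcal/mol; the 4-(trifluoromethyl)phenyl member's reaction energy is the lower of the two, by 2.4 kcal/mol.

Run the 4-(trifluoromethyl)phenyl member's reaction forwards and the 4-(methoxycarbonyl)phenyl member's backwards, on paper: the energy of that exchange is the 4-(trifluoromethyl)phenyl member's reaction energy less the 4-(methoxycarbonyl)phenyl member's.

From electronic energy to free energy, +3.6 kcal/mol is the shift of the 4-(methoxycarbonyl)phenyl member's reaction energy and +3.8 kcal/mol that of the 4-(trifluoromethyl)phenyl member's; the difference was -2.6 kcal/mol and becomes -2.4 kcal/mol: a change of 0.2 kcal/mol.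

For this class the count runs over 56 pairs, which draw on 53 reactions: a pair's difference changes by a median of 0.3 kcal/mol, against 3.7 kcal/mol for a reaction energy alone, both as sizes; in eight pairs out of ten the change is 0.7 kcal/mol or less; ranking is possible in electronic energy for 30 pairs: in free energy the ranking comes out the same in 29, opposite in none, too close to call in 1; that count includes this pair.

For a pair of the class that was not counted, the difference in electronic energy serves as the estimate in free energy, to within 0.7 kcal/mol eight times out of ten; in 29 of the 30 ranked pairs the lower member stays the same; the 0.3 kcal/mol of a difference compares with 3.7 kcal/mol for a reaction energy on its own: at least double; whether the harmonic treatment is right in itself, these counts do not say.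

This pair: a change of 0.2 kcal/mol in the difference, within the 0.7 kcal/mol that covers eight pairs in ten; and the 4-(trifluoromethyl)phenyl member keeps the lower reaction energy from electronic energy to free energy.

How often such an estimate holds was counted on some computed cases of the class; for further cases it may hold less often.

The electronic reaction energies are better taken from ωB97M-V/def2-TZVP, which on the same geometries gives -31.2 kcal/mol for the 4-(methoxycarbonyl)phenyl member and -34.9 kcal/mol for the 4-(trifluoromethyl)phenyl member.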